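The first reaction is `[H]/[N:5]=[CH:4]/[CH:12]=[CH:10]/O.C=[CH:11]C>>C=[C:11](C)[CH:10](O)/[CH:12]=[CH:4]\[NH2:5]`, and the second reaction is `C[O:9][N:1]=O.N[CH:14]=[O:8]>>C[O:9][CH:14](N)[O:8][N:1]=O`. I read both the way I read any scheme in a group meeting: what goes in, which bonds have to change, what comes out.

Take the first reaction. What goes in is `[H]/[N:5]=[CH:4]/[CH:12]=[CH:10]/O`, a short open chain that runs N5, C4, C12, C10, with a hydroxyl group on C10 and a hydrogen on the nitrogen, alongside propene, `C=[CH:11]C`. Reading along the chain, there is a double bond between N5 and C4, then a single bond to C12, then a double bond between C12 and C10. On the propene side the carbon to watch is C11, the middle carbon, which carries the methyl group and the hydrogen H11. Its double bond runs out to a methylene end, and that double bond is still there in the product.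

Two bonds form and one breaks. C10-C11 forms, joining the middle carbon of propene to the hydroxyl-bearing end of the chain. N5-H11 forms and C11-H11 breaks: the hydrogen H11 leaves carbon and lands on nitrogen. Along the chain the double bonds shift: N5-C4 drops to a single bond, C12-C4 rises to a double bond, and C10-C12 drops to a single bond. The reacting atoms C10, C11, H11, N5, C4 and C12 form a ring of six atoms at the saddle point. Hydrogens sit all over these starting molecules: on the nitrogen, on the oxygen, on each chain carbon and on all three carbons of propene, and H11 alone changes partner. What comes out is `C=[C:11](C)[CH:10](O)/[CH:12]=[CH:4]\[NH2:5]`. It has an amino group on C4, a carbon-carbon double bond between C12 and C4, and a carbon at C10 that now carries a hydrogen, the hydroxyl group, C11 and C12.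

Each barrier is counted from the separated molecules; all stand at ωB97M-V/def2-TZVP on geometries from B3LYP-D3(BJ)/def2-SVP in the gas phase. A frequency calculation at B3LYP-D3(BJ)/def2-SVP gives the zero-point and thermal terms; the temperature is 298.15 K. For the first reaction, in kcal/mol: 38.8 in electronic energy, 37.5 with zero-point energy, 36.7 as an enthalpy, 49.8 as a free energy (harmonic, 1 atm), 48.1 as a free energy (low modes after Grimme, 1 M).

Turn to the second reaction. Methyl nitrite, `C[O:9][N:1]=O`, meets formamide, `N[CH:14]=[O:8]`. In methyl nitrite a methyl group sits on O9, O9 sits on N1, and N1 carries a doubly bonded oxygen that stays as it is. Formamide has an amino group and a hydrogen on C14, with O8 doubly bonded to C14.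

Here too two bonds form and one breaks. O9-C14 forms, which puts the methoxy oxygen on the formamide carbon. N1-O8 forms and O9-N1 breaks: the nitrogen, with its oxygen, moves from O9 across to O8. C14-O8 drops to a single bond. The reacting atoms O9, N1, O8 and C14 form a ring of four atoms at the saddle point. The hydrogens sit on the methyl group, on the amino group and on C14, and all of them stay where they are. What comes out is `C[O:9][CH:14](N)[O:8][N:1]=O`. In it C14 carries the methoxy group, the amino group, a hydrogen and O8, and a nitrite group now sits where the carbonyl was.

The second reaction's barrier in kcal/mol: electronic energy 36.8; with zero-point energy 37.8; enthalpy 37.2; free energy (harmonic, 1 atm) 49.4; free energy (low modes after Grimme, 1 M) 47.8. Moving the standard state from 1 atm to 1 M lowers both free-energy barriers by 1.9 kcal/mol at 298.15 K (RT ln 24.46): in each reaction two molecules become one saddle point. Apart from the standard state, the last step moves the first reaction's barrier by +0.2 and the second's by +0.3 kcal/mol: the low modes' treatment after Grimme.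

Now the two drawings next to each other. In each product, a carbon that was doubly bonded at the start carries four single bonds, at least one of them to oxygen. The first reaction makes a carbon-carbon bond and a bond from nitrogen to hydrogen; the second reaction makes a bond from carbon to oxygen and a bond from nitrogen to oxygen. The product of the first reaction holds two carbon-carbon double bonds, and the one double bond in the product of the second reaction runs from nitrogen to oxygen. The drawings part ways in plenty besides. Set the changing bonds of the two schemes beside each other, and in the first reaction a hydrogen is among the atoms whose bonds form or break, in the second reaction none is; both start from two molecules and end as one; the two are paired because their electronic barriers lie within 5.0 kcal/mol, their heavy atoms within three, they share no molecule and are not of one class.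

In electronic energy the first reaction's barrier is the higher by 2.0 kcal/mol; in free energy (low modes after Grimme, 1 M) the two lie within 1.0 kcal/mol of each other: the gap has closed to within that mark. Zero-point energy changes the first reaction's barrier less the second's by -2.3, the step to enthalpy by -0.2, the step to free energy by +0.9 and the last step by -0.1 kcal/mol: -1.7 kcal/mol in all, from +2.0 kcal/mol in electronic energy to +0.3 kcal/mol in free energy (low modes after Grimme, 1 M); a plus raises the first reaction's barrier against the second's. Of the four steps zero-point energy moves the gap most; in 57 of every 100 pairs of this kind (a hydrogen at the changing bonds in one reaction alone; both from two molecules to one) chosen as this one is, computed alike, in which one step leads at all, the same step leads; the parts of zero-point energy and of the step to free energy have opposite signs. Zero-point energy shifts the first reaction's barrier by -1.3 and the second reaction's by +1.0 kcal/mol; the lower of the two steps is the first reaction's.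

C11-H11 sits on the middle carbon of propene, the carbon that carries the methyl group. Before anything changes the first reaction has eleven bonds to hydrogen as drawn, the second six. The first reaction has eleven modes above 2,500 cm-1 in the two separate molecules and ten at the saddle point; the second has six and six; in both the first count equals the number of bonds to hydrogen atoms; in the first reaction one bond to hydrogen breaks, C11-H11, and one such mode is missing at the saddle point; in the second reaction none breaks and none is missing. Of the two zero-point steps the modes above 2,500 cm-1 give -4.3 in the first reaction and -0.4 kcal/mol in the second, the lower in the first reaction; all other modes together give +3.0 in the first and +1.4 kcal/mol in the second. As in 67 of 100 pairs of this kind, the reaction with a hydrogen among the atoms whose bonds form or break has the lower zero-point step; this share is counted over all pairs of the kind, and asks only which zero-point step is the lower. Stretches of bonds to hydrogen make up the modes above 2,500 cm-1; the first reaction's saddle point has one such stretch fewer than the two separate molecules, that of the bond to hydrogen that breaks, and that stretch's zero-point energy comes off the barrier; all other modes together close again 1.6 kcal/mol of the gap of 3.9 kcal/mol that the modes above 2,500 cm-1 put between the two zero-point steps.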